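`CO[c:1]1[cH:9][cH:6]o[cH:3]1.CNC(=O)[CH:7]=[CH2:2]`

Six atoms make the ring in which the bonds change: C3, C1, C9 and C6 from one molecule, C7 and C2 from the other. I write the reaction down for one member and work from that: `CO[c:1]1[cH:9][cH:6]o[cH:3]1.CNC(=O)[CH:7]=[CH2:2]>>CNC(=O)[C@H:7]1[C@H:3]2O[C@H:6]([CH:9]=[C:1]2OC)[CH2:2]1`. The ring molecule is `CO[c:1]1[cH:9][cH:6]o[cH:3]1`. It has five ring atoms as drawn, four carbons and one oxygen. C3 and C6 are the two carbons bonded to that oxygen. C1 carries the methoxy group. C9 carries only a hydrogen. The other molecule here is `[CH2:2]=[CH:7]C(=O)NC`. Its carbon-carbon double bond runs between C2, the methylene end, and C7, the end with the group on it.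

Now the bonds. Two bonds form: C6-C2 and C3-C7. No bond breaks. C2-C7 drops to a single bond. C1-C3 drops to a single bond, and so does C6-C9. C9-C1 rises to a double bond. I check that against the drawn product, `CNC(=O)[C@@H:7]1[CH2:2][C@H:6]2[CH:9]=[C:1](OC)[C@@H:3]1O2`. Yes: the double bond now stands between C1 and C9, and the methoxy group is still on C1. The oxygen bridges C3 and C6 across a new six-membered carbon ring.

I follow the pairing through. C2 goes to C6, and C6 is bonded to C9. C7 goes to C3, and C3 is bonded to C1. The group on C7 therefore ends up on the carbon next to C3, and C3 is the neighbour of the methoxy-bearing carbon. All four members pair their atoms in this same way. The ring molecule is also the same in all four.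

What differs, then? One position: the group on C7. I list the partners. The methylcarbamoyl member has `[CH2:2]=[CH:7]C(=O)NC`, the formyl member has `[CH2:2]=[CH:7]C=O`, the carbamoyl member has `[CH2:2]=[CH:7]C(N)=O`, and the methoxycarbonyl member has `[CH2:2]=[CH:7]C(=O)OC`. Each group joins C7 through a carbonyl carbon. That carbon stands one bond outside the ring of six reacting atoms. The difference lies on the carbonyl carbon, two bonds from C7. I sort the groups by the atom there, beside the carbonyl oxygen. Nitrogen: carbamoyl and methylcarbamoyl. Oxygen: methoxycarbonyl. Hydrogen: formyl. The two nitrogen members differ only by a methyl group on that nitrogen.

That gives me my questions. How high is each barrier? Do the two nitrogen members stand next to each other? What else changes from member to member? How far has each new bond come at the transition state?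

Barriers need a convention, and I fix it now. What follows is electronic energy at ωB97M-V/def2-TZVP on geometries from B3LYP-D3(BJ)/def2-SVP in the gas phase wherever nothing else is named, with each barrier counted from the separated molecules. The members are compared by their exo transition states, and the endo ones are left out. I take the members in pairs. I start with the methylcarbamoyl group and the formyl group: the barrier in electronic energy above the separated molecules at ωB97M-V/def2-TZVP//B3LYP-D3(BJ)/def2-SVP in the gas phase for the methylcarbamoyl member, 19.0 kcal/mol, and that for the formyl member, 18.1 kcal/mol, are about the same. The second pair is the carbamoyl group and the methoxycarbonyl group: the barrier in electronic energy above the separated molecules at ωB97M-V/def2-TZVP//B3LYP-D3(BJ)/def2-SVP in the gas phase for the carbamoyl member, 18.3 kcal/mol, and that for the methoxycarbonyl member, 17.4 kcal/mol, are about the same. Over all four I write down a range of 1.6 kcal/mol between the lowest and the highest value of the barrier in electronic energy above the separated molecules at ωB97M-V/def2-TZVP//B3LYP-D3(BJ)/def2-SVP in the gas phase in the series.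

Now one other quantity at a time. Does the reaction energy go along with the barrier here? In rising order of the reaction energy in electronic energy between the separate, relaxed molecules of the two sides at ωB97M-V/def2-TZVP//B3LYP-D3(BJ)/def2-SVP in the gas phase: the carbamoyl member, -22.3 kcal/mol, and the methylcarbamoyl member, -22.1 kcal/mol, about the same; the methoxycarbonyl member, -19.6 kcal/mol; the formyl member, -18.5 kcal/mol. I keep that order next to the two pairs of barriers and move on.

Next comes a distance. The group stands on C7. The bond to ask about is C3-C7. How long is it at the transition state? In rising order of the length of C3-C7 at the transition state: the methylcarbamoyl member, 2.28 Å, and the carbamoyl member, 2.29 Å, and the methoxycarbonyl member, 2.30 Å, about the same; the formyl member, 2.42 Å.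

Lengths alone leave the other new bond out of view. I want both new bonds on one scale, and I want charges as well. The charges are IAO charges and the bond orders are of Wiberg's kind, in the IAO basis, at B3LYP-D3(BJ)/def2-SVP. I begin with the group that has hydrogen on its carbonyl carbon. C6-C2 stands at 57% of its change in bond order at the transition state of the formyl member, and C3-C7 stands at 29% of its change in bond order. Which of the two has come further there? At the transition state of the formyl member, C6-C2 is further along than C3-C7.

I go on to the group with oxygen on its carbonyl carbon. C6-C2 stands at 54% of its change in bond order at the transition state of the methoxycarbonyl member, and C3-C7 stands at 34% of its change in bond order. Then the two groups with nitrogen. C6-C2 stands at 54% of its change in bond order at the transition state of the carbamoyl member, and C3-C7 stands at 36% of its change in bond order. C6-C2 stands at 54% of its change in bond order at the transition state of the methylcarbamoyl member, and C3-C7 stands at 37% of its change in bond order.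

Where does the saddle point stand on the way from the two molecules to the product? The transition state is central in all four members.

One quantity remains: a charge. I take the atom that carries the group, and I read it across the members. The nitrogen pair shows a charge of -0.22 e on C7 at the transition state of the methylcarbamoyl member and a charge of -0.23 e on C7 at the transition state of the carbamoyl member. Beside them stand a charge of -0.23 e on C7 at the transition state of the formyl member and a charge of -0.22 e on C7 at the transition state of the methoxycarbonyl member.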